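Let us start with what is drawn on the board, `C/[CH:5]=[CH:9]\[CH2:6][O:1]/[CH:4]=[CH:8]/C#N`. O1 links two pieces. On one side it is bonded to the methylene C6, which is joined to C9, and C9 is doubly bonded to C5, the carbon that bears a methyl group. On the other side O1 is bonded to C4, and C4 is doubly bonded to C8, the carbon that bears the cyano group. In the product `C[C@H:5]([CH:9]=[CH2:6])[C@@H:8](C#N)[CH:4]=[O:1]` the bond C8-C5 forms and O1-C6 breaks. C4-O1 rises to a double bond, and so C4 becomes an aldehyde carbon. C6-C9 rises to a double bond, C8-C4 drops to a single bond, and C9-C5 drops to a single bond. At the transition state the reacting atoms make a ring of six atoms, a chair.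

What would we say with the structures alone? The forecaster reasoned that the cyano group on C8 would pull electron density away from that carbon and should bring the barrier down somewhat against an unsubstituted case. It reasoned that the cis arrangement of the alkene would push the methyl group on C5 toward an axial place in the chair, and that this would cancel part of the gain. For the reaction energy, the forecaster expected the trade of a carbon-carbon double bond for a carbonyl group to carry the step downhill. The forecaster argued that the reactant would give up the conjugation between the alkoxy oxygen and the cyano group, and that the internal alkene would become a terminal one, so it expected a reduced release of energy.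

Now we need a convention: energies are given in electronic energy at ωB97M-V/def2-TZVP//B3LYP-D3(BJ)/def2-SVP in the gas phase, unless something else is named, and a barrier is counted from the reactant at its lowest located minimum. For the climb to the saddle point we write down a barrier in electronic energy above the reactant at its lowest located minimum at ωB97M-V/def2-TZVP//B3LYP-D3(BJ)/def2-SVP in the gas phase that comes to 31.8 kcal/mol. On that height, the blind forecast of 26.0 kcal/mol for the barrier in electronic energy above the reactant at its lowest located minimum at ωB97M-V/def2-TZVP//B3LYP-D3(BJ)/def2-SVP in the gas phase came out 5.8 kcal/mol too low. Across to the aldehyde, the calculation finds a reaction energy in electronic energy between the separate, relaxed molecules of the two sides at ωB97M-V/def2-TZVP//B3LYP-D3(BJ)/def2-SVP in the gas phase that comes to -11.6 kcal/mol. The blind forecast of -12.0 kcal/mol for the reaction energy in electronic energy between the separate, relaxed molecules of the two sides at ωB97M-V/def2-TZVP//B3LYP-D3(BJ)/def2-SVP in the gas phase came out 0.4 kcal/mol too low, which counts as a hit.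

From where do we count? Starting at the other zero, we have a barrier in electronic energy above the minimum at the reactant end of the path at ωB97M-V/def2-TZVP//B3LYP-D3(BJ)/def2-SVP in the gas phase that comes to 31.0 kcal/mol.

Next we change the level: keeping the structures of the saddle point and of the minima on both sides as B3LYP-D3(BJ)/def2-SVP gave them, the barrier in electronic energy above the reactant at its lowest located minimum in the gas phase is 26.1 kcal/mol at B3LYP-D3(BJ)/def2-SVP, 33.0 kcal/mol at M06-2X/def2-TZVP, 32.2 kcal/mol at ωB97X-D/def2-TZVP and 31.8 kcal/mol at ωB97M-V/def2-TZVP. Against the geometry's own level, going from B3LYP-D3(BJ)/def2-SVP to M06-2X/def2-TZVP//B3LYP-D3(BJ)/def2-SVP, in electronic energy in the gas phase, raises the barrier, counted from the reactant at its lowest located minimum, by 6.9 kcal/mol. Likewise, going from B3LYP-D3(BJ)/def2-SVP to ωB97X-D/def2-TZVP//B3LYP-D3(BJ)/def2-SVP, in electronic energy in the gas phase, raises the barrier, counted from the reactant at its lowest located minimum, by 6.1 kcal/mol.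

The medium comes at the end. For acetonitrile, going from the gas phase to the SMD (solvation model based on density) continuum model of acetonitrile at B3LYP-D3(BJ)/def2-SVP, in electronic energy, moves the barrier, counted from the reactant at its lowest located minimum, by 0.1 kcal/mol, which counts as about the same. For toluene, going from the gas phase to the SMD (solvation model based on density) continuum model of toluene at B3LYP-D3(BJ)/def2-SVP, in electronic energy, moves the barrier, counted from the reactant at its lowest located minimum, by 0.2 kcal/mol, which counts as about the same.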